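In `COC(=O)[C:1](C)=[N+:3]=[N-:2].C[C:8]#[C:6]C(F)(F)F>>COC(=O)[C@@:1]1(C)[N:3]=[N:2][C:6](C(F)(F)F)=[C:8]1C`, the bonds to be made are C1-C8 and N2-C6. None of the drawn bonds breaks outright: C1-N3 drops to a single bond, and C8-C6, triple in the alkyne, stands double in the ring. That ring holds five atoms, C1, N3, N2, C6 and C8. C1 keeps its methyl and ester groups, C6 carries the trifluoromethyl group and C8 a methyl group. The step drawn here, read from left to right, is a 1,3-dipolar cycloaddition of a diazo compound to an alkyne.

A sceptic now asks what "the barrier" of this step is. One saddle point can be quoted as several numbers, so each number has to say which energy it is, from which zero and at which level. What has to be known, then? How high is the saddle point, and what happens to that height when the kind of energy or the level is exchanged?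

The terms come ahead of any height: energies are given in electronic energy at ωB97M-V/def2-TZVP//B3LYP-D3(BJ)/def2-SVP in the gas phase and a barrier is counted from the separated molecules, unless something else is named. On those terms the calculation finds a 15.3 kcal/mol barrier in electronic energy above the separated molecules at ωB97M-V/def2-TZVP//B3LYP-D3(BJ)/def2-SVP in the gas phase.

That is a bare electronic energy. What does the zero-point energy do to it? With zero-point energy included, the step shows a 16.3 kcal/mol barrier in electronic energy with zero-point energy above the separated molecules at ωB97M-V/def2-TZVP//B3LYP-D3(BJ)/def2-SVP in the gas phase. And at the level of the geometries? The barrier, counted from the separated molecules, moves by 1.0 kcal/mol when electronic energy with zero-point energy takes the place of electronic energy at B3LYP-D3(BJ)/def2-SVP in the gas phase: the two values count as about the same.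

Enthalpy is the next kind to ask about, and here the step has a 15.8 kcal/mol barrier in enthalpy above the separated molecules at ωB97M-V/def2-TZVP//B3LYP-D3(BJ)/def2-SVP in the gas phase. The barrier, counted from the separated molecules, moves by 0.5 kcal/mol when enthalpy takes the place of electronic energy at B3LYP-D3(BJ)/def2-SVP in the gas phase: the two values count as about the same.

Free energy comes next, with a 29.3 kcal/mol barrier in free energy (harmonic, 1 atm) above the separated molecules at ωB97M-V/def2-TZVP//B3LYP-D3(BJ)/def2-SVP in the gas phase. What does that exchange come to at the level of the geometries? The barrier, counted from the separated molecules, rises by 14.0 kcal/mol when free energy (harmonic, 1 atm) takes the place of electronic energy at B3LYP-D3(BJ)/def2-SVP in the gas phase.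

Does the handling of soft vibrations count as well? The treatment of low modes after Grimme places the entropy of each vibration between that of a harmonic oscillator and that of a free rotor, closer to the rotor the softer the vibration, while zero-point energy and enthalpy stay harmonic. Treated that way, the step shows a 30.0 kcal/mol barrier in free energy (low modes after Grimme, 1 atm) above the separated molecules at ωB97M-V/def2-TZVP//B3LYP-D3(BJ)/def2-SVP in the gas phase. The barrier, counted from the separated molecules, rises by 14.7 kcal/mol when free energy (low modes after Grimme, 1 atm) takes the place of electronic energy at B3LYP-D3(BJ)/def2-SVP in the gas phase.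

Which standard state, though? With the other standard state, the harmonic treatment yields a 27.4 kcal/mol barrier in free energy (harmonic, 1 M) above the separated molecules at ωB97M-V/def2-TZVP//B3LYP-D3(BJ)/def2-SVP in the gas phase. The treatment after Grimme yields a 28.1 kcal/mol barrier in free energy (low modes after Grimme, 1 M) above the separated molecules at ωB97M-V/def2-TZVP//B3LYP-D3(BJ)/def2-SVP in the gas phase. And at the level of the geometries? The barrier, counted from the separated molecules, rises by 12.1 kcal/mol when free energy (harmonic, 1 M) takes the place of electronic energy at B3LYP-D3(BJ)/def2-SVP in the gas phase. Likewise, the barrier, counted from the separated molecules, rises by 12.8 kcal/mol when free energy (low modes after Grimme, 1 M) takes the place of electronic energy at B3LYP-D3(BJ)/def2-SVP in the gas phase.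

Now hold the geometries and exchange the level. The barrier in electronic energy above the separated molecules in the gas phase, always with the saddle point and the minima on both sides as optimised at B3LYP-D3(BJ)/def2-SVP, comes to 11.8 kcal/mol at B3LYP-D3(BJ)/def2-SVP, 10.7 kcal/mol at B3LYP-D3(BJ)/6-31G(d), 17.5 kcal/mol at M06-2X/def2-TZVP, 11.4 kcal/mol at PBE0-D3(BJ)/def2-SVP and 15.3 kcal/mol at ωB97M-V/def2-TZVP. What does each exchange come to against the level of those geometries? Going from B3LYP-D3(BJ)/def2-SVP to B3LYP-D3(BJ)/6-31G(d)//B3LYP-D3(BJ)/def2-SVP, in electronic energy in the gas phase, lowers the barrier, counted from the separated molecules, by 1.1 kcal/mol. Going from B3LYP-D3(BJ)/def2-SVP to M06-2X/def2-TZVP//B3LYP-D3(BJ)/def2-SVP, in electronic energy in the gas phase, raises the barrier, counted from the separated molecules, by 5.7 kcal/mol. Going from B3LYP-D3(BJ)/def2-SVP to PBE0-D3(BJ)/def2-SVP//B3LYP-D3(BJ)/def2-SVP, in electronic energy in the gas phase, moves the barrier, counted from the separated molecules, by 0.4 kcal/mol: the two values count as about the same.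

Where does the step lead? The path has a reaction energy of -37.8 kcal/mol in electronic energy between the minima at the two ends of the path at B3LYP-D3(BJ)/def2-SVP in the gas phase. The step shows a reaction energy of -43.7 kcal/mol in electronic energy between the minima at the two ends of the path at ωB97M-V/def2-TZVP//B3LYP-D3(BJ)/def2-SVP in the gas phase.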